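`C[C@@H:4]1[C:7](=O)[CH:1]=[C:2]1c1cccnc1>>C/[CH:4]=[C:2](\c1cccnc1)[CH:1]=[C:7]=O`

`C[Si](C)(C)C[C:2]1=[CH:1][C:7](=O)[C@H:4]1C>>C[Si](C)(C)C/[C:2](=[CH:4]\C)[CH:1]=[C:7]=O`

Each of the two reactions drawn here, read from left to right, is an electrocyclic ring opening of a cyclobutenone to a vinylketene.

One group is all that separates the two structures: C2 carries a 3-pyridyl ring in the 3-pyridyl member and a (trimethylsilyl)methyl group in the (trimethylsilyl)methyl member. Each reactant is a cyclobutenone, a four-membered ring of carbons with a ketone and a ring double bond. In the ring of both members, C7 is the carbonyl carbon, C1 bears a hydrogen and is double bonded to C2, and C4 bears a methyl group and a hydrogen and is bonded to C7 and C2. In both reactions the single bond C7-C4 breaks. No bond forms between atoms that were apart. C1-C2 drops to a single bond, C2-C4 rises to a double bond, and C7-C1 rises to a double bond. The changed group stands on C2, which is no end of the broken bond; C2 is bonded to C4, an end of it, and belongs to both C1-C2 and C2-C4. Each product is an open chain: a ketene unit, with C7 double bonded to oxygen and to C1, attached through C2 to the alkene C2-C4. As drawn, the methyl group on C4 and the changed group on C2 stand on the same side of that alkene.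

No structure is optimised anew for either level: the geometries are those of B3LYP-D3(BJ)/def2-SVP; the zero of both barriers is the reactant at its lowest located minimum; a gap is called only where it is larger than 1.0 kcal/mol; all barriers here are electronic energies in the gas phase.

The 3-pyridyl member comes to a barrier of 25.6 kcal/mol at B3LYP/def2-SVP, the (trimethylsilyl)methyl member to one of 26.8 kcal/mol; the 3-pyridyl member's is the lower by 1.2 kcal/mol.

For the 3-pyridyl member the barrier at B3LYP-D3(BJ)/def2-SVP is 25.0 kcal/mol, for the (trimethylsilyl)methyl member it is 25.1 kcal/mol, a gap of 0.1 kcal/mol: too close to call.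

With the change of level the 3-pyridyl member's barrier moves by -0.6 kcal/mol and the (trimethylsilyl)methyl member's by -1.7 kcal/mol; taken as the (trimethylsilyl)methyl member's barrier less the 3-pyridyl member's, the gap is +1.2 kcal/mol at B3LYP/def2-SVP and +0.1 kcal/mol at B3LYP-D3(BJ)/def2-SVP, a move of 1.1 kcal/mol.

Across 350 counted pairs of 307 reactions in this class, a barrier's move has a median size of 0.6 kcal/mol, a gap's move one of 0.3 kcal/mol, and eight of ten gaps move by no more than 0.7 kcal/mol; among the 221 pairs with a called gap at B3LYP/def2-SVP the order is the same at B3LYP-D3(BJ)/def2-SVP for 211, the other way round for none and too close to call for 10; the count holds this pair too.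

As for a further pair of this class, the estimate of the gap at B3LYP-D3(BJ)/def2-SVP is the gap at B3LYP/def2-SVP, to within 0.7 kcal/mol in eight cases of ten; the barriers themselves move at least twice as far: 0.6 kcal/mol in the median against 0.3 kcal/mol; these numbers leave aside how near either level comes to the truth.

For this pair the gap's move is 1.1 kcal/mol: beyond the 0.7 kcal/mol of eight in ten; the pair's order, called at B3LYP/def2-SVP, comes too close to call at B3LYP-D3(BJ)/def2-SVP.

How often such an estimate holds was counted on some computed cases of the class; for further cases it may hold less often.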